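Exam question: follow the reaction `C[N-:7][N+:8]#[C:2]C(F)(F)F.C[C:5](C)=[CH:4]OC(F)(F)F>>C[N:7]1[N:8]=[C:2](C(F)(F)F)[C:5](C)(C)[C@H:4]1OC(F)(F)F` from the reactant end of its path to the product end, and state how high its barrier is and where its transition state lies.

Answer: two bonds have to be made, C2-C5 and N7-C4. The double bond C5-C4 drops to a single bond. C2-N8 is drawn as a triple bond on the left of the arrow and as a double bond on the right. N7-N8 is drawn as a single bond on both sides.

In `C[N-:7][N+:8]#[C:2]C(F)(F)F` the chain of three atoms runs from N7, which carries a methyl group and a formal negative charge, through N8, which carries a formal positive charge, to C2, which carries a trifluoromethyl group. In `C[C:5](C)=[CH:4]OC(F)(F)F` the double bond joins C5, which carries two methyl groups, to C4, which carries one hydrogen and a trifluoromethoxy group. C2 meets C5 and N7 meets C4, so the two ends of the chain close onto the two ends of the double bond.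

The product `C[N:7]1[N:8]=[C:2](C(F)(F)F)[C:5](C)(C)[C@H:4]1OC(F)(F)F` holds a ring of five atoms. That ring runs N7, N8, C2, C5, C4 and back to N7. In it C5 is a quaternary carbon, and C4 is a stereocentre bearing the trifluoromethoxy group.

The step drawn here, read from left to right, is a 1,3-dipolar cycloaddition of a nitrile imine to an alkene.

Two things remain open: the height of the barrier and the place of the transition state on the path. What follows is electronic energy at B3LYP-D3(BJ)/def2-SVP in the gas phase, with each barrier counted from the complex of the two partners, wherever nothing else is named. The bond orders are of Wiberg's kind, in the IAO basis.

The atoms to watch are C2 and C5, and N7 and C4, the partners in the two new bonds. In the calculation, the point at 2% of the stretch of the path in which the bonds change has an electronic energy at B3LYP-D3(BJ)/def2-SVP in the gas phase of 9.1 kcal/mol above the complex of the two partners, with 2.64 Å for C2-C5 (bond order 0.06), 2.66 Å for N7-C4 (0.05).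

How high is the barrier? The calculation gives a barrier of 12.5 kcal/mol in electronic energy above the complex of the two partners at B3LYP-D3(BJ)/def2-SVP in the gas phase. Beside it stands a barrier of 15.0 kcal/mol in electronic energy above the complex of the two partners at ωB97M-V/def2-TZVP//B3LYP-D3(BJ)/def2-SVP in the gas phase.

Where does the transition state lie on the path? 27% of the stretch of the path in which the bonds change lies before the transition state. Judged by how far the bond changes have come at the transition state, 22% on average (under 40% early, over 60% late), the transition state is early; the per cent of the stretch says where it lies on the way, which is another measure. The path runs in one stage.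

C2-C5 and N7-C4 are again the bonds to look at. On the computed path, the point at 98% of the stretch of the path in which the bonds change has an electronic energy at B3LYP-D3(BJ)/def2-SVP in the gas phase of 42.8 kcal/mol below the complex of the two partners, with 1.58 Å for C2-C5 (bond order 0.95), 1.61 Å for N7-C4 (0.92).

The path goes on beyond the point at 98% of that stretch: the energy there is still 20.9 kcal/mol above the minimum at the product end of the path. The step has a -63.7 kcal/mol reaction energy in electronic energy between the minima at the two ends of the path at B3LYP-D3(BJ)/def2-SVP in the gas phase.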